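I start with the drawing: `O=C(N(C[CH:7]=[CH2:1])c1[c:4]cc(cc1C(F)(C(NNc1ccccc1)=O)F)C)C>>N(c1ccccc1)NC(=O)C(c1cc(c[c:4]2c1N(C(C)=O)C[C@@H:7]2[CH2:1])C)(F)F`. C4 is the open ring carbon. Its ring neighbour carries the nitrogen. That nitrogen bears an acetyl group and an allyl group. In the allyl group, C7 is the inner alkene carbon and C1 the terminal one. The other ring neighbour of the nitrogen-bearing carbon carries the difluoro carbon with its hydrazide chain.

As drawn, the step is a five-membered ring closure by an aryl radical on an allyl group.

So one bond forms, C7-C4. C1-C7 turns into a single bond. The product has a five-membered ring that holds the nitrogen, and its open site sits on C1.

What would one expect from these structures? The forecaster reasoned that the aryl radical would be very reactive. It expected a strong carbon-carbon bond to form at the cost of only a pi bond. It concluded that the transition state should be early and the intrinsic barrier small. The forecaster thought that freezing a few rotors of the short tether would add to the free energy barrier. It argued that reaching the attack angle in the closing ring would keep the barrier off zero. Because the transition state should be early, the forecaster expected the forming bond to be long.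

Now I go to the geometries. The reactant has C1-C7 at 1.32 Å in the path's first minimum. The transition state shows C1-C7 at 1.34 Å in the transition structure, with C7-C4 of length 2.31 Å at the saddle point. The guess of 2.32 Å for C7-C4 lay 0.01 Å too long. The product has a C7-C4 distance of 1.52 Å at the path's product end, beside C1-C7 of length 1.48 Å at the product end.

Next I need the energies. For these, the scale is gas-phase free energy (298 K and 1 atm, low modes after Grimme), from the minimum at the start of the path. The origin of energies and geometries is OrbMol v2, which is a neural network potential.

How high is the step? The computation returns a 3.8 kcal/mol barrier. As for the height, the blind guess of 6.0 kcal/mol for the barrier proved 2.2 kcal/mol too high. Where does the step stop? I close it with a -33.2 kcal/mol reaction energy from the first minimum to the last. The barrier belongs to a single initial conformer. The potential imitates ωB97M-V in def2-TZVPD.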